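`C[C:5]1(C)[N:4]=[N:2][C:8](C[N+](=O)[O-])(C[N+](=O)[O-])[S:1]1`

The bonds at stake are C5-N4 and N2-C8, in the reaction `C[C:5]1(C)[N:4]=[N:2][C:8](C[N+](=O)[O-])(C[N+](=O)[O-])[S:1]1>>C[C:5](C)=[S+:1][C-:8](C[N+](=O)[O-])C[N+](=O)[O-].[N:4]#[N:2]`. As drawn, from left to right, this step is a loss of dinitrogen from a 2,5-dihydro-1,3,4-thiadiazole to a reactive thiocarbonyl ylide, which goes on to a thiirane in the Barton-Kellogg olefination. The reactant, `C[C:5]1(C)[N:4]=[N:2][C:8](C[N+](=O)[O-])(C[N+](=O)[O-])[S:1]1`, is a single five-membered ring of one sulfur atom, two nitrogen atoms and two carbon atoms. N4 and N2 are joined by a double bond, and each has one bond to a ring carbon: N4 to C5, N2 to C8. C5 carries two methyl groups. C8 carries two nitromethyl groups, and each nitro group is separated from C8 by one methylene carbon. The methyl groups at C5 hold no heteroatom. Neither C5 nor C8 bears a hydrogen, and each has a pair of identical substituents. The product side consists of two molecules, and neither holds a ring. One is dinitrogen, `[N:4]#[N:2]`, made up of N4 and N2. C5-N4 breaks, N2-C8 breaks, and N4-N2 rises to a triple bond. No new bond joins atoms that stand apart in the reactant. The other product, `C[C:5](C)=[S+:1][C-:8](C[N+](=O)[O-])C[N+](=O)[O-]`, is an open chain with S1 between C5 and C8. C5-S1 rises to a double bond. S1 bears a formal positive charge and C8 a formal negative charge, and this molecule is neutral overall. C8 is drawn with three bonds, C5 with four, counting its double bond twice. The two reaction energies told here are taken between the separate, relaxed molecules of the two sides, as the product side's energy less the reactant side's; the class is one in which one molecule becomes two; energies, geometries and harmonic frequencies alike come from B3LYP-D3(BJ)/def2-SVP, gas phase. This step's reaction energy: 6.9 kcal/mol in electronic energy, 2.7 kcal/mol with zero-point energy; the correction is -4.2 kcal/mol. The correction is a change in zero-point energy, the energy that every vibration keeps even at absolute zero: where one molecule splits, some of its vibrations turn into translation and rotation of the two parts, which takes from the product side's zero-point energy. Leaving the class aside and counting all 8,144 computed steps in which one molecule becomes two, none larger than 24 non-hydrogen atoms, -3.8 kcal/mol is the median correction, and from -5.0 kcal/mol to -2.4 kcal/mol lie four in five; without a class to go by, the estimate is the electronic reaction energy less 3.8 kcal/mol, give or take 1.4 kcal/mol. Set apart as this class, 31 counted steps show a median correction of -4.5 kcal/mol, with -5.0 kcal/mol to -4.2 kcal/mol for four in five; this step's own correction lies at the upper end of that range. The class's rule gives a further step's reaction energy with zero-point energy as its electronic reaction energy less 4.5 kcal/mol, give or take 0.5 kcal/mol, as far as that range reaches from the median; such a margin covers the correction alone and says nothing of how accurate either reaction energy is. For this step the coarser estimate is 3.1 kcal/mol, the computed value 2.7 kcal/mol: 0.4 kcal/mol away, inside the coarser rule's margin of 1.4 kcal/mol. By the class's rule the estimate is 6.9 kcal/mol less 4.5 kcal/mol, or 2.4 kcal/mol: a gap of 0.3 kcal/mol to the computed 2.7 kcal/mol, inside that rule's margin of 0.5 kcal/mol; here the class's rule comes nearer. With the geometries unchanged, a better level, ωB97M-V/def2-TZVP, gives this step an electronic reaction energy of +4.0 kcal/mol. With zero-point energy that makes -0.2 kcal/mol, too near zero to call uphill or downhill.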